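Student: How high is the barrier for this step, `O=C(C[C@@H]1C(NCC[N:7]1CCC[CH2:9][Br:3])=O)Nc1ccccc1CC>>C1([C@@H](CC(Nc2ccccc2CC)=O)[N+:7]2(CCN1)CCC[CH2:9]2)=O.[Br-:3]`?

Tutor: What do the two changing bonds look like at the saddle point, and what does that structure cost? Let us read the drawing before any number. In kind, the step is a displacement of bromide by an amine of the same chain, which closes a ring. N7-C9 forms and C9-Br3 breaks.

Now look at what surrounds them. The reactant carries a six-membered ring that contains an amide. N7 is a member of that ring and bears three carbons: two in the ring and one of the chain. One of those ring neighbours carries the side chain with the ethylphenyl amide. C9 bears two hydrogens and the bromine, and three methylene groups link it to N7. In the product N7 bears four carbons and a formal positive charge, and bromide is a separate anion. The new ring has five atoms and shares one atom with the six-membered ring.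

So how long are these bonds in each structure? The optimised reactant has C9-Br3 at 1.96 Å in the path's first minimum. Beside it stands N7-C9 at 1.98 Å and C9-Br3 at 2.54 Å in the transition structure, and then comes N7-C9 measuring 1.51 Å at the path's product end.

How far has each bond changed at the transition state? For that question, GFN2-xTB supplied the bond orders, of Wiberg's kind. The calculation shows N7-C9 with a bond order of 0.37 at the transition state, along with C9-Br3 with a bond order of 0.50.

Now for the cost of that structure. Gas-phase electronic energy is meant, measured from the starting minimum, if nothing else is said. The source of both geometries and energies is a neural network potential named OrbMol v2. For this step the computation gives a barrier of 28.0 kcal/mol. The barrier comes from one starting conformer.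

And where does the step stand once the new ring is closed and bromide has left? The balance of the step is a -2.3 kcal/mol reaction energy, from start to end of the path, the products staying together as an ion pair. The potential approximates ωB97M-V in def2-TZVPD.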